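Look at what sits around the reacting atoms in the reaction as drawn: `COC(=O)[C@@]1(SC)C[C@@H:3]2[CH:5]=[CH:8][C@H:7]1[C:6](=O)[O:1]2>>O=[C:6]=[O:1].COC(=O)[C@@]1(SC)C[CH:3]=[CH:5][CH:8]=[CH:7]1`. C7 carries the carbonyl carbon C6, and its ring neighbour on one side is the quaternary carbon with the methyl ester and the methylthio group. C8 is its neighbour on the other side. C3 carries the bridging oxygen O1, and it has a methylene group on one side and the alkene carbon C5 on the other. You can see that C5 and C8 share the double bond. The carbocycle is six-membered, and a lactone bridge spans it. As drawn, from left to right, this step is a retro-Diels-Alder loss of carbon dioxide from the bicyclic adduct of a 2-pyrone and an alkene.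

Which bonds must change, then? C7-C6 and C3-O1 break, and the bridge leaves as carbon dioxide. C8-C5 drops to a single bond, while C7-C8, C5-C3 and C6-O1 rise to a double bond.

What would a forecaster make of these structures? The forecaster reasoned that loss of so stable a small molecule should run through a single transition state with no intermediate. It judged C3-O1 to be the weaker of the two breaking bonds, and it expected C3-O1 to go ahead of C7-C6. It reasoned that positive character developing at C3 would be stabilised by the adjacent double bond. The forecaster expected a central transition state. It reasoned that the conjugation gained in the diene should lower the barrier, and that breaking a carbon-carbon bond would still cost energy.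

Now let us walk the path. What follows is electronic energy at B3LYP-D3(BJ)/def2-SVP in the gas phase wherever nothing else is named, with each barrier counted from the minimum at the reactant end of the path. Charges are IAO charges and bond orders are Wiberg bond orders in the IAO basis. Fix your eye on C7-C6 and C3-O1: at 25% of the stretch of the path in which the bonds change the electronic energy at B3LYP-D3(BJ)/def2-SVP in the gas phase is 21.0 kcal/mol above the minimum at the reactant end of the path, with C7-C6 at 1.59 Å (bond order 0.85), C3-O1 at 1.89 Å (0.62).

Where does the transition state lie? The transition state lies at 49% of the stretch of the path in which the bonds change. The blind forecast that the transition state would be central holds: the two breaking bonds have made 52% of their change in bond order at the transition state, on average: by that measure (under 40% early, over 60% late) it is central; where it lies on the way, in per cent of the stretch, is another measure.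

How high does it stand? You get a 36.3 kcal/mol barrier in electronic energy above the minimum at the reactant end of the path at ωB97M-V/def2-TZVP//B3LYP-D3(BJ)/def2-SVP in the gas phase. Beside that comes a 29.2 kcal/mol barrier in electronic energy above the minimum at the reactant end of the path at B3LYP-D3(BJ)/def2-SVP in the gas phase. The blind forecast of 32.0 kcal/mol for the barrier in electronic energy above the minimum at the reactant end of the path at B3LYP-D3(BJ)/def2-SVP in the gas phase lies 2.8 kcal/mol over the calculated value.

Do C3-O1 and C7-C6 change together, or one after the other? The blind forecast that C3-O1 would change before C7-C6 along the path holds: along the path C3-O1 changes before C7-C6. Bond by bond, C3-O1 reaches half of its change at 38% of the stretch of the path in which the bonds change, and C7-C6 reaches half of its change at 59% of that stretch. At the transition state, C7-C6 is less advanced than C3-O1. For the path as a whole, the blind forecast that the path would run in one stage holds: along the path the bonds change in one stage.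

Now return to the same two bonds, C7-C6 and C3-O1: at 99% of the stretch of the path in which the bonds change the electronic energy at B3LYP-D3(BJ)/def2-SVP in the gas phase is 6.0 kcal/mol above the minimum at the reactant end of the path, with C7-C6 at 2.36 Å (bond order 0.08), C3-O1 at 2.50 Å (0.02). The point at 99% of that stretch is not the path's end: its energy stands 20.2 kcal/mol above the minimum at the product end of the path. The calculation gives a reaction energy in electronic energy between the minima at the two ends of the path at B3LYP-D3(BJ)/def2-SVP in the gas phase that comes to -14.2 kcal/mol.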